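Notes to self on one boron step. The forecaster had the structures, the bonds that change, the level, the medium and the questions to answer, and it had no number from the calculation. The step as drawn: `C[B:8](C)[C:5](C)(C)[C:3](C1CC1)=[O:4]>>C[B:8](C)[O:4][C:3](C1CC1)=[C:5](C)C`. As drawn, from left to right, this step is a 1,3-shift of boron from carbon to oxygen in an alpha-boryl ketone. Reading the left side: B8 carries two methyl groups and is bonded to C5. C5 also carries two methyl groups and is bonded to the carbonyl carbon C3, and C3 bears O4 and a cyclopropyl group. Reading the right side: the B8-O4 bond forms and B8-C5 breaks. C3-O4 drops to a single bond, and C5-C3 rises to a double bond. The cyclopropyl group and all four methyl groups stay where they were.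

First the height of the barrier. The forecaster thought that trading a boron-carbon bond for a stronger boron-oxygen bond would drive the step. The forecaster reasoned that boron with only alkyl groups on it would stay strongly Lewis acidic. Its empty orbital should then engage a lone pair on the carbonyl oxygen, and that should keep the barrier down. The forecaster argued that the cyclopropyl group would stabilize positive character building at C3. It also expected the two methyl groups on C5 to stabilize carbanion-like character at that carbon, a mistaken premise, since alkyl groups are donors and usually destabilize a carbanion.

Then the shape of the saddle point. The forecaster pictured a cyclic arrangement of B8, C5, C3 and O4. It reasoned that such an arrangement could not be very asynchronous. B8-C5 should be stretched clearly beyond a normal boron-carbon length. B8-O4 should be partly formed, clearly longer than the final bond yet well within bonding range. The forecaster concluded that the transition state would sit near the middle of the path.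

Now the calculation, beginning with the path itself. The path has a single stage. The saddle point on it has a single imaginary frequency of 261i cm-1. B8-O4 makes up 12% of the stretching of the two forming and breaking bonds in the imaginary mode, and B8-C5 makes up 88% of the stretching of the two forming and breaking bonds in the imaginary mode.

Energies next. The convention for all of them: unless something else is named, an energy here is a free energy (harmonic, 1 M) at ωB97X-D/def2-TZVP on geometries from B3LYP-D3(BJ)/def2-SVP in the gas phase and a barrier is counted from the reactant at its lowest located minimum. The ketone faces a 12.8 kcal/mol barrier in free energy (harmonic, 1 M) above the reactant at its lowest located minimum at ωB97X-D/def2-TZVP//B3LYP-D3(BJ)/def2-SVP in the gas phase. The blind forecast of 17.0 kcal/mol for the barrier in free energy (harmonic, 1 M) above the reactant at its lowest located minimum at ωB97X-D/def2-TZVP//B3LYP-D3(BJ)/def2-SVP in the gas phase was 4.2 kcal/mol too high. Across the whole step the calculation has a -17.2 kcal/mol reaction energy in free energy (harmonic, 1 M) between the reactant and the product, each at its lowest located minimum at ωB97X-D/def2-TZVP//B3LYP-D3(BJ)/def2-SVP in the gas phase.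

On to the bond between boron and carbon. The path opens with B8-C5 measuring 1.63 Å at the reactant end of the path, and the optimised saddle point has B8-C5 measuring 1.95 Å at the transition state. The forecast of 2.05 Å for B8-C5 was 0.10 Å too long, which counts as a hit.

Over at O4, the path ends with B8-O4 measuring 1.37 Å at the product end of the path, and the saddle point has B8-O4 measuring 1.55 Å at the transition state. The forecast of 1.75 Å for B8-O4 was 0.20 Å too long.

That leaves the question of where on the path the saddle point stands. By bond order is meant the Wiberg bond order in the IAO basis, by charge the IAO charge, at B3LYP-D3(BJ)/def2-SVP. The two bonds to boron show a B8-O4 bond order of 0.73 at the transition state and a B8-C5 bond order of 0.49. Around C3 the computed structure has a C5-C3 bond order of 1.28 and a C3-O4 bond order of 1.24. B8-O4 has made 56% of its change in bond order, and B8-C5 has made 47% of its change in bond order. The two forming and breaking bonds have made 52% of their change in bond order on average. The blind forecast that the transition state would be central holds: the transition state is central.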